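Let us read the board atom by atom: `C/[C:3](O)=[C:5](/C)[CH2:1]N.[O:4]=[CH2:7]>>C[C:3](O)([CH2:7][OH:4])/[C:5](C)=[CH:1]/N`. On the left we have two molecules. In one of them, C3 carries a hydroxyl group and a methyl group, and it is double-bonded to C5. C5 carries a methyl group of its own and is joined by a single bond to C1. C1 carries an amino group and two hydrogens, and one of these is H1, the hydrogen that moves. The other molecule is formaldehyde, with C7 double-bonded to O4 and nothing else on C7 but its two hydrogens. So the three-carbon unit C3, C5, C1 has the oxygen of a hydroxyl group on one end and the nitrogen of an amino group on the other.

Now we compare the two sides of the arrow. C3-C7 forms, O4-H1 forms, and C1-H1 breaks. C3-C5 drops to a single bond, C5-C1 rises to a double bond, and C7-O4 drops to a single bond. On the right, C3 carries the hydroxyl group, the methyl group, C5 and C7. C7 has become a methylene group bearing the new hydroxyl group made of O4 and the former H1, and the amino group sits on C1, now a carbon of the double bond. The reacting atoms C3, C5, C1, H1, O4 and C7 form a ring of six atoms at the transition state.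

What would one say from the structures alone? The forecaster pictured an ene reaction, with the C3-C5 double bond attacking C7. The forecaster reasoned that the hydroxyl group would help C3 donate into the electrophilic carbon C7, but this is mistaken: in an enol the hydroxyl group makes the far carbon, here C5, the nucleophilic one. The forecaster thought that the amino group would stabilise a positive charge developing on C1 as H1 left, which is probably mistaken too, since in the usual picture H1 leaves as a proton and the positive charge builds on C5. On the forecaster's premises, the barrier should then sit below that of an unsubstituted alkene with formaldehyde. The forecaster expected C3-C7 to run ahead of O4-H1, because the carbonyl carbon would pull electron density from the alkene first and the oxygen would become basic enough to take the hydrogen only once that partial bond existed. It expected one concerted stage through a single saddle point, with the transition state in a central position.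

Now we walk along the path with the calculation in hand, and we need two conventions on the board. Throughout, energies are given in electronic energy at B3LYP-D3(BJ)/def2-SVP in the gas phase, unless something else is named, and a barrier is counted from the complex of the two partners. For the bonds, bond orders are Wiberg bond orders in the IAO basis and charges are IAO charges.

Our walk begins near the reactant end of the stretch where the bonds change. We watch three things there: the gap between C3 and C7, the gap between O4 and H1, and the C1-H1 bond itself, with the energy beside them. At 2% of the stretch of the path in which the bonds change the electronic energy at B3LYP-D3(BJ)/def2-SVP in the gas phase is 9.0 kcal/mol above the complex of the two partners, with C3-C7 at 2.48 Å (bond order 0.08), O4-H1 at 1.96 Å (0.04), C1-H1 at 1.11 Å (0.89).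

Next comes the top of the climb. Where on the stretch does it lie? The transition state lies at 60% of the stretch of the path in which the bonds change. And how high is it? The calculation arrives at a 27.9 kcal/mol barrier in electronic energy above the complex of the two partners at B3LYP-D3(BJ)/def2-SVP in the gas phase. Beside it we write a 31.9 kcal/mol barrier in electronic energy above the complex of the two partners at ωB97M-V/def2-TZVP//B3LYP-D3(BJ)/def2-SVP in the gas phase. On the height, the blind forecast of 22.0 kcal/mol for the barrier in electronic energy above the complex of the two partners at B3LYP-D3(BJ)/def2-SVP in the gas phase lies 5.9 kcal/mol under the calculated value. The blind forecast that the transition state would be central holds: judged by how far the bond changes have come, the transition state is central. The forecast that the path would run in one stage holds: the path has a single stage.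

We turn to the timing of the bonds. Do they change together or one after the other? Along the path C3-C7 and C1-H1 change together. We can write a midpoint for each of the three bonds on the board. C3-C7 is half changed at 60% of the stretch of the path in which the bonds change, O4-H1 is half changed at 63% of that stretch, and C1-H1 is half changed at 62% of that stretch. Concerning the sequence, the blind forecast that C3-C7 would change before O4-H1 along the path stays open: the calculation does not settle it.

Now we go to the far edge of the stretch and read the same three bonds and the energy once more. At 100% of the stretch of the path in which the bonds change the electronic energy at B3LYP-D3(BJ)/def2-SVP in the gas phase is 3.5 kcal/mol below the complex of the two partners, with C3-C7 at 1.63 Å (bond order 0.90), O4-H1 at 0.97 Å (0.80), C1-H1 at 1.85 Å (0.06). At 100% of that stretch the path is not yet at its end: the energy there lies 9.4 kcal/mol above the minimum at the product end of the path. The calculation closes with a reaction energy of -12.9 kcal/mol in electronic energy between the minima at the two ends of the path at B3LYP-D3(BJ)/def2-SVP in the gas phase.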